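I start with what is drawn. The reactant is `C=C(N)C(=C)N(C)N`, and with labels it is `C=[C:9]([C:8](N)=[CH2:7])[N:3](C)N`. C9 and C8 are neighbours, joined by a single bond. Each of them carries a double bond to a methylene group. The methylene on C8 is C7. The methylene on C9 has no label and stays where it is. C8 also carries an amino group. C9 carries N3, and N3 holds a methyl group and an amino group of its own.

Now the product, `C=[C:9]1[C-:8](N)[CH2:7][N@+:3]1(C)N`. N3 is bonded to C7 there. I count the ring: N3, C9, C8, C7. Four atoms, so a four-membered ring closes. N3 now has four neighbours and a formal positive charge. C8 has a formal negative charge. C7 is a ring methylene.

I list the changes as drawn. N3-C7 forms. C8-C7 drops to a single bond. The reacting atoms stand in a ring of four at the transition state. The unlabelled methylene on C9 is still drawn double in the product.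

My questions are these. How high is the climb? Where on the path does the transition state lie? How long is N3-C7 at the top, and what is its bond order there?

I fix my terms, then I walk. On bond orders: by bond order is meant the Wiberg bond order in the IAO basis. On energies: unless something else is named, an energy here is an electronic energy at B3LYP-D3(BJ)/def2-SVP in the gas phase, and a barrier is counted from the minimum at the reactant end of the path.

I begin near the reactant end of the stretch. The thing to look at is the gap between N3 and C7. The calculation gives this much: at 5% of the stretch of the path in which the bonds change the electronic energy at B3LYP-D3(BJ)/def2-SVP in the gas phase is 38.6 kcal/mol above the minimum at the reactant end of the path, with N3-C7 at 2.26 Å (bond order 0.07).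

Next I want to know how the path is built. According to the calculation, the path has a single stage. I take that and move on.

Now I follow the new bond itself. Where does it cross its midpoint? By the calculation, N3-C7 is half changed at 58% of the stretch of the path in which the bonds change.

Then the top. Where is it? The calculation finds that the transition state lies at 72% of that stretch. And in its verdict, judged by how far the bond changes have come, the transition state is late.

I look at a point next to the top and again watch N3 and C7. Here the calculation finds that at 74% of the stretch of the path in which the bonds change the electronic energy at B3LYP-D3(BJ)/def2-SVP in the gas phase is 67.2 kcal/mol above the minimum at the reactant end of the path, with N3-C7 at 1.79 Å (bond order 0.65).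

What lies beyond, toward the ring? I check one further point, close to the product end of the stretch. The calculation finds that at 96% of that stretch the energy is 63.4 kcal/mol, with N3-C7 at 1.63 Å (bond order 0.84).

That leaves the height of the climb. For the path as followed, the calculation gives a barrier of 67.2 kcal/mol in electronic energy above the minimum at the reactant end of the path at B3LYP-D3(BJ)/def2-SVP in the gas phase. On the same geometries the second calculation gives a barrier of 67.4 kcal/mol in electronic energy above the minimum at the reactant end of the path at ωB97M-V/def2-TZVP//B3LYP-D3(BJ)/def2-SVP in the gas phase.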